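When a chemist quotes the barrier of this step, which number is meant, and how far do the candidates differ? Start with the drawing: `c1ccc(-c2cn[c:6]([N:5]=[N+:1]=[N-:2])[n:7]c2)cc1>>c1ccc(-c2cn[c:6]3[n:5][n:1][n:2][n:7]3c2)cc1`. The azide group sits on C6 and is bonded to it through N5, with N1 in the middle of the chain and N2 at its end. Right beside C6 in the ring stands the ring nitrogen N7. The phenyl group sits on the ring carbon across from C6. The ring on the left has six members, two of them nitrogen. On the right, the new bond N7-N2 forms. The product carries a five-membered ring fused to the six-membered ring.

The step drawn here, read from left to right, is an azide-tetrazole ring closure.

From the structures alone, what would one estimate? The forecaster reasoned that the stiff azide chain would have to bend until N2 could reach N7, and that this bending would cost energy. It thought the lone pair on N7 would be a poor nucleophile in an electron-poor ring. The forecaster judged the closure geometrically easy. It expected the completed ring to help as well. For the two ends, the forecaster reasoned that the closed form would gain from the new ring and its extra sigma bond. It also expected the six-membered ring to give up some of its own stabilization. The forecaster concluded that the closed form would be the more stable side.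

Now to the energies. What follows is electronic energy at ωB97M-V/def2-TZVP on geometries from B3LYP-D3(BJ)/def2-SVP in the gas phase wherever nothing else is named, with each barrier counted from the reactant at its lowest located minimum. The calculation finds a barrier in electronic energy above the reactant at its lowest located minimum at ωB97M-V/def2-TZVP//B3LYP-D3(BJ)/def2-SVP in the gas phase that comes to 24.0 kcal/mol. The blind forecast of 22.0 kcal/mol for the barrier in electronic energy above the reactant at its lowest located minimum at ωB97M-V/def2-TZVP//B3LYP-D3(BJ)/def2-SVP in the gas phase was 2.0 kcal/mol too low, which counts as a hit.

That is the bare electronic figure, so let us walk through the other kinds. Adding the vibrational ground state brings a barrier in electronic energy with zero-point energy above the reactant at its lowest located minimum at ωB97M-V/def2-TZVP//B3LYP-D3(BJ)/def2-SVP in the gas phase that comes to 23.4 kcal/mol. Next comes a barrier in enthalpy above the reactant at its lowest located minimum at ωB97M-V/def2-TZVP//B3LYP-D3(BJ)/def2-SVP in the gas phase that comes to 22.8 kcal/mol.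

The free energy of activation is the gap in free energy between the transition state and the reactant it starts from. The first version of it is a barrier in free energy (harmonic, 1 atm) above the reactant at its lowest located minimum at ωB97M-V/def2-TZVP//B3LYP-D3(BJ)/def2-SVP in the gas phase that comes to 24.2 kcal/mol. Another treatment of the soft vibrations brings a barrier in free energy (low modes after Grimme, 1 atm) above the reactant at its lowest located minimum at ωB97M-V/def2-TZVP//B3LYP-D3(BJ)/def2-SVP in the gas phase that comes to 24.0 kcal/mol. With the standard state changed as well, you arrive at a barrier in free energy (low modes after Grimme, 1 M) above the reactant at its lowest located minimum at ωB97M-V/def2-TZVP//B3LYP-D3(BJ)/def2-SVP in the gas phase that comes to 24.0 kcal/mol.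

And where does the step lead? The path ends on a reaction energy in electronic energy between the minima at the two ends of the path at ωB97M-V/def2-TZVP//B3LYP-D3(BJ)/def2-SVP in the gas phase that comes to 0.7 kcal/mol. The geometry method alone gives a reaction energy in electronic energy between the minima at the two ends of the path at B3LYP-D3(BJ)/def2-SVP in the gas phase that comes to 6.1 kcal/mol. The step also has a reaction energy in electronic energy between the separate, relaxed molecules of the two sides at ωB97M-V/def2-TZVP//B3LYP-D3(BJ)/def2-SVP in the gas phase that comes to 0.7 kcal/mol. The blind forecast of -3.0 kcal/mol for the reaction energy in electronic energy between the separate, relaxed molecules of the two sides at ωB97M-V/def2-TZVP//B3LYP-D3(BJ)/def2-SVP in the gas phase was 3.7 kcal/mol too low.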